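`C[B@@H-:6](C1OCCO1)[N+:3](C)=[CH2:7]>>C[B:6](C1OCCO1)[N:3](C)[CH3:7]`

`C[B@H-:6](Cc1ccccc1)[N+:3](C)=[CH2:7]>>C[B:6](Cc1ccccc1)[N:3](C)[CH3:7]`

The pair shown is made of two reactions of a single class: each time, from left to right as drawn, a hydride shift from boron to carbon in the Lewis adduct of a borane and an imine.

The 1,3-dioxolan-2-yl member and the benzyl member share one reacting core. On the left-hand side of each stands a single molecule: B6 carries a methyl group and H6 and is bonded to N3, and N3 carries a methyl group and a double bond to the methylene carbon C7. There B6 bears the negative formal charge and N3 the positive one. The right-hand side is again a single molecule, now with neither formal charge: B6 is bonded to three atoms, N3 is bonded to B6 and two carbons, and C7 is a methyl carbon bearing the former H6. In both reactions the H6-C7 bond forms, the B6-H6 bond breaks, and C7-N3 drops to a single bond. The one group that is changed is the remaining substituent on B6. In the 1,3-dioxolan-2-yl member it is a five-membered ring with two oxygen atoms, joined through the carbon between them. In the benzyl member it is a methylene carbon carrying a phenyl ring. On both sides of each reaction this group stands directly on B6, an atom whose bonds change, with N3 next along and C7 further off.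

Which member has the lower, that is the more negative, reaction energy is said only for differences above 1.0 kcal/mol; one definition serves both members: right-hand side less left-hand side, taken between the reactant and the product, each at its lowest located minimum; what is compared throughout is the electronic reaction energy in the gas phase; the same structures, those optimised at B3LYP-D3(BJ)/def2-SVP, are used at both levels.

At B3LYP-D3(BJ)/def2-SVP the reaction energy of the 1,3-dioxolan-2-yl member is -26.7 kcal/mol and that of the benzyl member -30.2 kcal/mol; the two differ by 3.5 kcal/mol, with the benzyl member the lower.

Taken at ωB97M-V/def2-TZVP, the reaction energy is -26.7 kcal/mol in the 1,3-dioxolan-2-yl member's case and -30.6 kcal/mol in the benzyl member's, so that the benzyl member lies 3.9 kcal/mol lower.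

The difference, the benzyl member's reaction energy less the 1,3-dioxolan-2-yl member's, is itself a reaction energy: that of a formal exchange, the benzyl member's reaction run forwards and the 1,3-dioxolan-2-yl member's run backwards.

The shifts from B3LYP-D3(BJ)/def2-SVP to ωB97M-V/def2-TZVP are 0.0 kcal/mol (the 1,3-dioxolan-2-yl member) and -0.4 kcal/mol (the benzyl member); the difference reads -3.5 kcal/mol at B3LYP-D3(BJ)/def2-SVP and -3.9 kcal/mol at ωB97M-V/def2-TZVP and so changes by 0.4 kcal/mol.

For 130 counted pairs from 95 reactions of the class, this change of level shifts a reaction energy by 0.3 kcal/mol and the difference within a pair by 0.3 kcal/mol, median sizes; in eight pairs out of ten the difference changes by at most 0.6 kcal/mol; a lower member can be named at B3LYP-D3(BJ)/def2-SVP in 86 pairs: at ωB97M-V/def2-TZVP the same member is lower in 79, the other in none, and the call is too close in 7; the pairs counted for the class include this pair.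

In the case of one more pair from this class, the difference at B3LYP-D3(BJ)/def2-SVP serves as the estimate at ωB97M-V/def2-TZVP, to within 0.6 kcal/mol eight times out of ten; the ranking is kept in 79 of 86 ranked pairs; for a single reaction energy the median shift, 0.3 kcal/mol, is not above the 0.3 kcal/mol by which a difference changes; the accuracy of either level is not what these counts test.

This pair's own difference changes by 0.4 kcal/mol between the two settings, within the rule's 0.6 kcal/mol; the ranking is the same both times: the benzyl member lies lower at B3LYP-D3(BJ)/def2-SVP and at ωB97M-V/def2-TZVP.

How often such an estimate holds was counted on some computed cases of the class; for further cases it may hold less often.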